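On seeing the structures, the forecaster thought of a double ring closure within one molecule. The reactant is `C=C(N)C(=O)N=C(N)N` and the product is `NC1=N[C@]2([O-])C[C@]2(N)[NH2+]1`; with labels the step reads `N[C:7](=[N:2][C:4](=O)[C:1](N)=[CH2:9])[NH2:6]>>N[C:7]1=[N:2][C@:4]2([O-])[CH2:9][C@:1]2(N)[NH2+:6]1`.

Which bonds have to be made? The drawing answers this. The amino nitrogen N6 of the guanidine end becomes attached to the alkene carbon C1, so C1-N6 forms. The methylene end C9 becomes attached to the carbonyl carbon C4, so C4-C9 forms. A five-membered ring runs through C7, N2, C4, C1 and N6, and a three-membered ring is made of C1, C4 and C9. In the product as drawn the oxygen on C4 carries a negative formal charge and N6 a positive one.

Where on the path would the saddle point lie? The forecaster reasoned that a product with separated charges, a three-membered ring and lost conjugation should lie high above the reactant. It reasoned that the transition state should therefore look like the product, with both new bonds developed.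

Which of the two new bonds would be the tighter one? The forecaster judged the attack of nitrogen on carbon to be the more natural event, and it expected a short distance between these two atoms. The closure of the three-membered ring onto the carbonyl carbon was thought to be an awkward motion that should trail somewhat, so the forecaster expected a longer distance there.

How high would the climb be? The forecaster argued that the barrier should cover the cost of reaching the product and something on top, and it expected a very high value.

Now the geometry of the calculation. The reacting atoms form a ring of six atoms at the transition state, and the path has a single stage. The saddle point shows lengths of 1.54 Å for C1-N6 and 1.95 Å for C4-C9 at the transition state. For reference, the finished product has C1-N6 measuring 1.47 Å at the product end of the path and C4-C9 measuring 1.54 Å.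

How far has each bond come? A convention is needed here: charges are IAO charges and bond orders are Wiberg bond orders in the IAO basis, at B3LYP-D3(BJ)/def2-SVP. By that count, C1-N6 has covered 88% of the way to its product bond order at the transition state, while C4-C9 has covered 56% of the way to its product bond order. As for the sequence, along the path C4-C9 lags behind C1-N6. The calculation also gives a synchronicity of 0.78 at the transition state.

What happens to the charges on the way? The nitrogen starts as N6 with a charge of -0.50 e at the reactant end of the path and the methylene carbon as C9 with a charge of -0.39 e. The calculation then gives N6 with a charge of -0.26 e at the transition state and C9 with a charge of -0.54 e.

The energies come next, and they too need a convention: unless something else is named, an energy here is an electronic energy at ωB97M-V/def2-TZVP on geometries from B3LYP-D3(BJ)/def2-SVP in the gas phase, and a barrier is counted from the minimum at the reactant end of the path. The calculation gives a reaction energy of 74.9 kcal/mol in electronic energy between the minima at the two ends of the path at ωB97M-V/def2-TZVP//B3LYP-D3(BJ)/def2-SVP in the gas phase. For the climb to the saddle point it gives a barrier of 82.2 kcal/mol in electronic energy above the minimum at the reactant end of the path at ωB97M-V/def2-TZVP//B3LYP-D3(BJ)/def2-SVP in the gas phase.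

What remains is to go through the items one at a time. On the place of the saddle point: the blind forecast that the transition state would be late holds: the saddle point is late. On the nitrogen-carbon distance: the blind forecast of 1.75 Å for C1-N6 at the transition state came out 0.21 Å too long. On the distance across the three-membered ring: the forecast of 2.05 Å for C4-C9 came out 0.10 Å too long, which counts as a hit. On the height of the climb: the blind forecast of 58.0 kcal/mol for the barrier in electronic energy above the minimum at the reactant end of the path at ωB97M-V/def2-TZVP//B3LYP-D3(BJ)/def2-SVP in the gas phase came out 24.2 kcal/mol too low.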